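`O=[S:8]1(=O)[CH2:7][C:4](c2ccccc2)=[C:1](C(F)(F)F)[CH2:5]1`

A: Start with the ring as drawn. S8 carries two oxygens and sits in a five-membered ring between the methylene carbons C5 and C7. The phenyl group stands on C4, next to C7, and the trifluoromethyl group stands on C1, next to C5. The step as drawn is `O=[S:8]1(=O)[CH2:7][C:4](c2ccccc2)=[C:1](C(F)(F)F)[CH2:5]1>>O=[S:8]=O.FC(F)(F)[C:1]([C:4](c1ccccc1)=[CH2:7])=[CH2:5]`.

B: Which bonds have to change?

A: C5-S8 and C7-S8 break. C7-C4 rises to a double bond, C1-C5 rises to a double bond, and C4-C1 drops to a single bond. As drawn, from left to right, this step is a cheletropic loss of sulfur dioxide from a 3-sulfolene to a diene.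

B: What would one expect from the structures alone?

A: The forecaster reasoned that both carbon-sulfur bonds should break through a single pericyclic transition state. The phenyl group should lower the barrier a little by conjugating with the forming diene. The trifluoromethyl group should roughly offset that effect.

B: And the overall energy?

A: The forecaster expected the step to cost electronic energy, since two strong carbon-sulfur bonds would be traded for one extra carbon-carbon pi bond and new sulfur-oxygen double-bond character. Diene conjugation should reduce that cost.

B: Then fix the terms, and tell me how high the barrier is.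

A: Barriers are counted from the reactant at its lowest located minimum; unless something else is named they are given in electronic energy, in the gas phase, at ωB97M-V/def2-TZVP//B3LYP-D3(BJ)/def2-SVP. The calculation finds a 34.6 kcal/mol barrier in electronic energy above the reactant at its lowest located minimum at ωB97M-V/def2-TZVP//B3LYP-D3(BJ)/def2-SVP in the gas phase. The blind forecast of 35.0 kcal/mol for the barrier in electronic energy above the reactant at its lowest located minimum at ωB97M-V/def2-TZVP//B3LYP-D3(BJ)/def2-SVP in the gas phase was 0.4 kcal/mol too high, which counts as a hit.

B: That is the bare electronic energy. What comes next?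

A: Next comes a 32.7 kcal/mol barrier in electronic energy with zero-point energy above the reactant at its lowest located minimum at ωB97M-V/def2-TZVP//B3LYP-D3(BJ)/def2-SVP in the gas phase. Enthalpy brings a 33.0 kcal/mol barrier in enthalpy above the reactant at its lowest located minimum at ωB97M-V/def2-TZVP//B3LYP-D3(BJ)/def2-SVP in the gas phase.

B: And the free energy?

A: The free energy of activation is the difference in Gibbs free energy between the saddle point and the reactant. The harmonic treatment yields a 32.2 kcal/mol barrier in free energy (harmonic, 1 atm) above the reactant at its lowest located minimum at ωB97M-V/def2-TZVP//B3LYP-D3(BJ)/def2-SVP in the gas phase. Its other standard state brings a 32.2 kcal/mol barrier in free energy (harmonic, 1 M) above the reactant at its lowest located minimum at ωB97M-V/def2-TZVP//B3LYP-D3(BJ)/def2-SVP in the gas phase.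

B: What about the low modes?

A: Treated after Grimme, they yield a 32.4 kcal/mol barrier in free energy (low modes after Grimme, 1 atm) above the reactant at its lowest located minimum at ωB97M-V/def2-TZVP//B3LYP-D3(BJ)/def2-SVP in the gas phase. The other standard state brings a 32.4 kcal/mol barrier in free energy (low modes after Grimme, 1 M) above the reactant at its lowest located minimum at ωB97M-V/def2-TZVP//B3LYP-D3(BJ)/def2-SVP in the gas phase.

B: Now keep the geometries and change the level.

A: The barrier in electronic energy above the reactant at its lowest located minimum in the gas phase, always with the saddle point and the minima on both sides as optimised at B3LYP-D3(BJ)/def2-SVP, comes to 20.4 kcal/mol at B3LYP-D3(BJ)/def2-SVP, 26.5 kcal/mol at B3LYP-D3(BJ)/def2-TZVP, 28.8 kcal/mol at M06-2X/6-311+G(d,p) and 34.6 kcal/mol at ωB97M-V/def2-TZVP.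

B: What are the shifts against the level of the geometry?

A: Set against B3LYP-D3(BJ)/def2-SVP, B3LYP-D3(BJ)/def2-TZVP//B3LYP-D3(BJ)/def2-SVP raises the barrier, counted from the reactant at its lowest located minimum, by 6.2 kcal/mol, both in electronic energy in the gas phase. Set against B3LYP-D3(BJ)/def2-SVP, M06-2X/6-311+G(d,p)//B3LYP-D3(BJ)/def2-SVP raises the barrier, counted from the reactant at its lowest located minimum, by 8.4 kcal/mol, both in electronic energy in the gas phase.

B: Where does the step lead?

A: The path ends with a 12.8 kcal/mol reaction energy in electronic energy between the minima at the two ends of the path at ωB97M-V/def2-TZVP//B3LYP-D3(BJ)/def2-SVP in the gas phase. The same path shows a 0.9 kcal/mol reaction energy in electronic energy between the minima at the two ends of the path at B3LYP-D3(BJ)/def2-SVP in the gas phase. The separated molecules give a 16.7 kcal/mol reaction energy in electronic energy between the separate, relaxed molecules of the two sides at ωB97M-V/def2-TZVP//B3LYP-D3(BJ)/def2-SVP in the gas phase. The blind forecast of 13.0 kcal/mol for the reaction energy in electronic energy between the separate, relaxed molecules of the two sides at ωB97M-V/def2-TZVP//B3LYP-D3(BJ)/def2-SVP in the gas phase was 3.7 kcal/mol too low.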